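Notes to self on the acetaldehyde plus formamidine step. What the forecaster could see: the two drawn reactants `[CH3:7][CH:5]=O` and `[H]/[N:3]=[CH:6]\N`, the product `[CH3:7][CH:6](N)[NH:3][CH:5]=O`, the list of bonds that change, and the method to be used. What it could not see: any energy, any length, any bond order from the calculation. Naming for these notes: partner A is `[CH3:7][CH:5]=O`, which bears C5 and C7, and partner B is `[H]/[N:3]=[CH:6]\N`, which bears N3 and C6.

Reading the drawings. N3-C5 forms and C6-C7 forms, while C7-C5 breaks. The methyl carbon C7 therefore moves from the carbonyl carbon C5 over to C6, and the nitrogen N3 takes its place on C5. The oxygen stays on C5 and the amino group stays on C6. The reacting atoms N3, C6, C7 and C5 make a ring of four atoms at the transition state.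

Now the forecast. The forecaster reasoned that a methyl group passing between two carbons through such a ring should be very costly. It argued that a carbon-carbon sigma bond would have to be given up while its replacement is only partly there. It thought that the migrating carbon would have no lone pair or pi system to support the bridging arrangement. The amino group on C6 and the polarity of the carbonyl group were expected to help only slightly. The attack of the nitrogen on the carbonyl carbon was thought to be the easy part, and the forecaster expected it to run ahead of the methyl shift. The carbon-nitrogen contact should then already be fairly short at the saddle point, while the new carbon-carbon contact should still be long. Weighing the one against the other, the forecaster judged that the transition state would be central overall.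

On to the geometry of the optimised saddle point. It has a single imaginary frequency of 584i cm-1. The new carbon-carbon contact comes first in my list: the structure shows C6-C7 at 2.34 Å at the transition state, to be set beside C6-C7 at 1.53 Å at the product end of the path. The blind forecast of 2.15 Å for C6-C7 at the transition state is 0.19 Å shorter than the calculated value. On the nitrogen side, the same structure has N3-C5 at 1.55 Å, and the path ends with N3-C5 at 1.36 Å at the product end of the path. For this second contact, the blind forecast of 1.62 Å for N3-C5 at the transition state is 0.07 Å longer than the calculated value and counts as a hit. The bond being given up stands as C7-C5 at 2.11 Å, against C7-C5 at 1.50 Å at the reactant end of the path.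

How far has each bond come? A convention to fix beforehand: the bond orders are of Wiberg's kind, in the IAO basis and the charges are IAO charges, at B3LYP-D3(BJ)/def2-SVP. In these terms, N3-C5 has made 61% of its change in bond order at the transition state, and C7-C5 has made 58% of its change in bond order. For the methyl's new bond, C6-C7 has made 24% of its change in bond order. Pooling them, on average the three forming and breaking bonds stand at 48% of their change in bond order. On the question of where the saddle point sits, the blind forecast that the transition state would be central holds: the transition state is central.

Charge flow between the fragments is also worth noting: partner B has given up 0.37 e of charge at the transition state.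

Energies next, with the convention stated once: unless something else is named, an energy here is an electronic energy at ωB97M-V/def2-TZVP on geometries from B3LYP-D3(BJ)/def2-SVP in the gas phase, and a barrier is counted from the separated molecules. Where does the cost sit? Splitting the saddle point into its two fragments, the electronic distortion energy of partner A at B3LYP-D3(BJ)/def2-SVP in the gas phase, 71.4 kcal/mol, is larger than that of partner B, 7.8 kcal/mol. Against that stands an electronic interaction energy of -23.6 kcal/mol between the two distorted partners at the transition state at B3LYP-D3(BJ)/def2-SVP in the gas phase. The height of the step itself is what remains. Across the methods, keeping the structures of the saddle point and of the minima on both sides as B3LYP-D3(BJ)/def2-SVP gave them, the barrier in electronic energy above the separated molecules in the gas phase is 55.7 kcal/mol at B3LYP-D3(BJ)/def2-SVP, 60.2 kcal/mol at M06-2X/def2-TZVP and 60.7 kcal/mol at ωB97M-V/def2-TZVP. The blind forecast of 56.0 kcal/mol for the barrier in electronic energy above the separated molecules at ωB97M-V/def2-TZVP//B3LYP-D3(BJ)/def2-SVP in the gas phase lies 4.7 kcal/mol under the calculated value.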